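The bonds to be made and changed carry the atom labels of the reaction: `C[CH:8]=[C:3]=O.FC[CH:2]=[O:1]>>C[C@@H:8]1[C:3](=O)[O:1][C@H:2]1CF`. As drawn, from left to right, this step is a [2+2] cycloaddition of a ketene with a carbonyl compound to a beta-lactone.

On the left stands methylketene. C8 bears a methyl group and one hydrogen, and it is double-bonded to C3. C3, the central carbon of the ketene, is double-bonded to C8 on one side and to an unlabelled oxygen on the other, and it bears nothing else.

The partner is fluoroacetaldehyde. Its carbonyl carbon C2 bears one hydrogen and a fluoromethyl group, and it is double-bonded to the carbonyl oxygen O1. The fluorine and its carbon carry no label, and no bond to either of them changes as drawn.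

Two bonds form. C8-C2 forms between the methyl-bearing end of the ketene and the carbonyl carbon of the aldehyde. C3-O1 forms between the central ketene carbon and the aldehyde oxygen. Each molecule gives up one double bond: C8-C3 drops to a single bond, and C2-O1 drops to a single bond. The other double bond at C3, the one to the unlabelled oxygen, stays as drawn. No hydrogen changes its carbon, and every atom of both molecules is found in the product.

What is new in the product is a four-membered ring of C8, C3, O1 and C2, which makes it a cyclic ester. C8 now bears the methyl group and one hydrogen, C3 the carbonyl oxygen, and C2 the fluoromethyl group and one hydrogen, while O1 links C3 and C2. Both C8 and C2 are drawn as stereocentres with a defined configuration.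

Both barriers count from the separated molecules, at B3LYP-D3(BJ)/def2-SVP, with geometries and harmonic frequencies of that level, as ideal gases at 298.15 K and 1 atm each; in this class two molecules meet at the saddle point. From electronic to Gibbs free energy a barrier adds three changes: zero-point energy, thermal enthalpy, and entropy times minus the temperature. In electronic energy 18.9 kcal/mol, in free energy 32.9 kcal/mol: this reaction's correction comes to +14.0 kcal/mol. The entropy term alone comes to +12.9 kcal/mol: at the saddle point two molecules move as one unit, and free motion has turned into vibration. 380 reactions of the class are counted: their median correction is +14.2 kcal/mol, and four of five run from +13.6 kcal/mol to +15.1 kcal/mol; here it lies inside that range. For a further reaction of the class: its electronic barrier plus 14.2 kcal/mol, margin 0.9 kcal/mol: enough in at least four of five counted reactions. For this reaction the sum is 33.1 kcal/mol, the computed barrier 32.9 kcal/mol: a gap of 0.2 kcal/mol, inside the margin.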